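The methoxy member: `[CH2:4]=[O+:5][O-:2].CO[C:8]1=[CH:6]CCC1=O>>CO[C@:8]12C(=O)CC[C@H:6]1[O:2][O:5][CH2:4]2`. The bromo member: `[CH2:4]=[O+:5][O-:2].O=C1CC[CH:6]=[C:8]1Br>>O=C1CC[C@@H:6]2[O:2][O:5][CH2:4][C@:8]12Br`.

The pair shown is made of two reactions of a single class: from left to right as drawn, a 1,3-dipolar cycloaddition of a carbonyl oxide to an alkene each time.

Both reactions have the same carbonyl oxide on the left-hand side: C4 is its methylene carbon, O5 its middle atom with the formal positive charge, and O2 its end oxygen with the formal negative charge. Its partner on that side is in each case a five-membered ring ketone with a ring double bond between C8 and C6, where C6 carries one hydrogen. The right-hand side of each reaction is a single molecule with two fused five-membered rings: the carbon ring of the ketone, and a new ring of C4, O5, O2, C6 and C8, which shares C8 and C6 with it. Two bonds are new on that side: C4-C8 forms and O2-C6 forms. C4-O5 drops to a single bond, C8-C6 drops to a single bond, and the formal charges on O5 and O2 are gone. The one group that is changed is the group on C8: a methoxy group in the methoxy member, a bromine atom in the bromo member. On the left-hand side it sits on C8, an atom of the ring double bond. On the right-hand side it sits on that same atom, which now also carries the new bond to C4 and stands next to C6.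

The same structures, those optimised in the gas phase, are used in both media; the reaction energies compared are electronic ones, from the single level B3LYP-D3(BJ)/def2-SVP; reaction energies are ranked with their signs, the more negative being the lower, and not ranked at 1.0 kcal/mol or less apart; either member's reaction energy is a difference between the separate, relaxed molecules of the two sides: right-hand side less left-hand side.

In the gas phase the methoxy member shows a reaction energy of -59.0 kcal/mol, the bromo member one of -63.7 kcal/mol; the two differ by 4.7 kcal/mol, with the bromo member the lower.

The methoxy member's reaction energy in a conductor-like polarizable continuum model of acetonitrile amounts to -51.8 kcal/mol, the bromo member's to -56.9 kcal/mol: the bromo member is lower in reaction energy by 5.1 kcal/mol.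

On paper, the bromo member's reaction forwards and the methoxy member's backwards add up to an exchange, whose energy is the bromo member's reaction energy less the methoxy member's.

As the medium changes, the methoxy member's reaction energy shifts by +7.2 kcal/mol, the bromo member's by +6.8 kcal/mol: the difference goes from -4.7 kcal/mol to -5.1 kcal/mol, a change of 0.4 kcal/mol.

For this class the count runs over 196 pairs, which draw on 175 reactions: 0.6 kcal/mol is the median size of a difference's change, 4.6 kcal/mol that of a reaction energy's shift; in eight pairs out of ten the change is 1.1 kcal/mol or less; a lower member is named in the gas phase in 136 pairs; in the conductor-like model of acetonitrile that member stays lower in 127, gives way in none, and the call is too close in 9; this pair is part of that count.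

On a further pair from this class, take the difference in the conductor-like model of acetonitrile to be its value in the gas phase: within 1.1 kcal/mol of that value eight times out of ten; of the 136 ranked pairs the ranking survives in 127; for a single reaction energy the median shift is 4.6 kcal/mol, two times the difference's 0.6 kcal/mol or more; the accuracy of the continuum model is not what these counts test.

This pair: a change of 0.4 kcal/mol in the difference, within the 1.1 kcal/mol that covers eight pairs in ten; and the bromo member keeps the lower reaction energy from the gas phase to the conductor-like model of acetonitrile.

How often such an estimate holds was counted on some computed cases of the class; for further cases it may hold less often.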